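Bonds to make in `C[N+:3](=[CH2:4])[CH2-:9].COC(=O)C[C:5]#[CH:7]>>COC(=O)C[C:5]1=[CH:7][CH2:4][N:3](C)[CH2:9]1`: C4-C7 and C9-C5, two new bonds. Along the way C4-N3 drops to a single bond and C7-C5 drops to a double bond. Reading the product off the drawing, the chain C4, N3, C9, C5, C7 closes into a ring of five atoms, with the ester side chain on C5.

Now the one change. The hydrogen member starts from `[CH2:4]=[N+:3]([CH2-:9])C`, the methyl member from `[CH2-:9]/[N+:3](C)=[CH:4]\C`, and both meet the same alkyne, `[CH:7]#[C:5]CC(=O)OC`. One hydrogen on C4 has been replaced by a methyl group, and nothing else differs. The group sits directly on a reacting atom: C4 carries the new bond C4-C7. C9, at the other end, keeps its two hydrogens in both members.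

Open questions. How high is the barrier in each member? At the transition state, how long is C4-C7 in each? Does C9-C5, the new bond away from the methyl group, change at all? What charge sits on C4? Where does the step end?

Energies next. Unless something else is named, an energy here is an electronic energy at ωB97M-V/def2-TZVP on geometries from B3LYP-D3(BJ)/def2-SVP in the gas phase and a barrier is counted from the separated molecules. On the barrier, from the hydrogen member to the methyl member the barrier in electronic energy above the separated molecules at ωB97M-V/def2-TZVP//B3LYP-D3(BJ)/def2-SVP in the gas phase goes up by 2.3 kcal/mol, from -2.4 kcal/mol to -0.1 kcal/mol.

Now the transition states. Bond orders are Wiberg bond orders in the IAO basis and charges are IAO charges, at B3LYP-D3(BJ)/def2-SVP. Start with the bond on the carbon that carries the change. C4-C7 at the transition state of the methyl member, 2.44 Å, is shorter than that bond at the transition state of the hydrogen member, 2.51 Å. Then the bond at the other end, along with the remaining reacting carbons: the two members are about the same in the C9-C5 distance, the charge on C9, the charge on C7 and the charge on C5, all at the transition state. Back on the substituted carbon, the charge on C4 at the transition state of the hydrogen member, -0.30 e, is more negative than that at the transition state of the methyl member, -0.11 e.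

How evenly do the two new bonds come in each member? Taking the hydrogen member, C4-C7 at the transition state of the hydrogen member, 2.51 Å, and C9-C5, 2.53 Å, are about the same, and C4-C7 and C9-C5 are about equally far along at the transition state of the hydrogen member. Turning to the methyl member, C4-C7 at the transition state of the methyl member, 2.44 Å, is shorter than C9-C5, 2.52 Å, and at the transition state of the methyl member, C4-C7 and C9-C5 are about equally far along. Placed on the path, the transition state is early in both members.

Where does the step end? The rings are `COC(=O)CC1=CCN(C)C1` and `COC(=O)CC1=C[C@@H](C)N(C)C1`, and the reaction energy in electronic energy between the separate, relaxed molecules of the two sides at ωB97M-V/def2-TZVP//B3LYP-D3(BJ)/def2-SVP in the gas phase for the methyl member, -87.2 kcal/mol, is higher than that for the hydrogen member, -89.0 kcal/mol.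

Does the C4-C7 distance at the transition state go along with the barrier in this pair?

In this pair the lower barrier in electronic energy above the separated molecules at ωB97M-V/def2-TZVP//B3LYP-D3(BJ)/def2-SVP in the gas phase goes with the longer C4-C7 distance at the transition state.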